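Come up to the board with me and look at the step in front of you: `[NH3:2].CCC=[C:6]=[O:5]>>CC/C=[C:6](/[NH3+:2])[O-:5]`. The forecaster's first thought was that the lone pair on the nitrogen should attack C6 and push an electron pair onto O5. The step drawn here, read from left to right, is a binding step of an addition of a nitrogen nucleophile to a heterocumulene (the nitrogen binds to the middle carbon and the zwitterion forms). Partner A is `[NH3:2]`, which bears N2, and partner B is `CCC=[C:6]=[O:5]`, which bears O5 and C6.

What can you read straight off the drawing? N2-C6 forms, C6-O5 drops to a single bond, and no bond breaks. N2 ends with a formal positive charge and O5 with a formal negative one. The ethyl group stays on the terminal carbon, and that carbon is joined to C6 by a double bond on both sides of the arrow.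

What would the surrounding medium have to do? The forecaster reasoned that the medium alone would have to carry the separated charges, since partner A would have no way to pass a proton to O5 during the step. The forecaster judged that the resulting product would be only marginally stabilised, and that it would lie close to the separated molecules in electronic energy. It reasoned that a product of that kind would push the transition state toward the product side. The forecaster therefore expected a late transition state. It expected N2-C6 to be already short there. And the height of the climb? The forecaster assumed that the ethyl group would donate electrons weakly and make C6 slightly less electrophilic, and that the barrier should be a bit higher for that reason. The forecaster thought the barrier would be set mainly by the cost of building the charge separation and, mistakenly, by the loss of translational freedom between the partners, which is an entropic cost and does not enter a barrier in electronic energy.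

Keep those lines of thought in your head while we open the calculation, and take first the way its energies are counted. The level is B3LYP-D3(BJ)/def2-TZVP//B3LYP-D3(BJ)/ma-def2-SVP (with p functions on hydrogen) in a conductor-like polarizable continuum model of tetrahydrofuran and the energies are given in electronic energy, unless something else is named; a barrier is counted from the separated molecules; the geometries were optimised in that medium too.

What does the path look like? The calculation finds a single imaginary frequency of 172i cm-1, and along the path the bonds change in one stage.

How high is the climb, then? You meet a barrier in electronic energy above the complex of the two partners at B3LYP-D3(BJ)/def2-TZVP//B3LYP-D3(BJ)/ma-def2-SVP (with p functions on hydrogen) in a conductor-like polarizable continuum model of tetrahydrofuran that comes to 2.8 kcal/mol. Next comes a barrier in electronic energy above the separated molecules at M06-2X/def2-TZVP//B3LYP-D3(BJ)/ma-def2-SVP (with p functions on hydrogen) in a conductor-like polarizable continuum model of tetrahydrofuran that comes to 2.3 kcal/mol. Then there is a barrier in electronic energy above the separated molecules at B3LYP-D3(BJ)/def2-TZVP//B3LYP-D3(BJ)/ma-def2-SVP (with p functions on hydrogen) in a conductor-like polarizable continuum model of tetrahydrofuran that comes to 1.3 kcal/mol. The blind forecast of 12.0 kcal/mol for the barrier in electronic energy above the separated molecules at B3LYP-D3(BJ)/def2-TZVP//B3LYP-D3(BJ)/ma-def2-SVP (with p functions on hydrogen) in a conductor-like polarizable continuum model of tetrahydrofuran was 10.7 kcal/mol too high.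

Now take the new bond between the nitrogen and the carbon, and ask how long it is. The optimised structure has N2-C6 measuring 2.28 Å at the transition state. The forecast of 1.78 Å for N2-C6 was 0.50 Å too short. Then comes N2-C6 measuring 1.57 Å at the product end of the path.

And what does the whole step release or cost? The calculation arrives at a -2.9 kcal/mol reaction energy in electronic energy between the separate, relaxed molecules of the two sides at B3LYP-D3(BJ)/def2-TZVP//B3LYP-D3(BJ)/ma-def2-SVP (with p functions on hydrogen) in a conductor-like polarizable continuum model of tetrahydrofuran.

Now the orbitals, and you want the levels of each partner side by side. Here you have the HOMO of partner A at -7.5 eV at B3LYP-D3(BJ)/ma-def2-SVP (with p functions on hydrogen) and the LUMO of partner A at 0.6 eV at B3LYP-D3(BJ)/ma-def2-SVP (with p functions on hydrogen). Beside them stand the HOMO of partner B at -6.4 eV at B3LYP-D3(BJ)/ma-def2-SVP (with p functions on hydrogen) and the LUMO of partner B at -1.2 eV at B3LYP-D3(BJ)/ma-def2-SVP (with p functions on hydrogen). Which of the two possible gaps is the narrower one? The gap from the HOMO of partner B to the LUMO of partner A at B3LYP-D3(BJ)/ma-def2-SVP (with p functions on hydrogen), 7.0 eV, is larger than the gap from the HOMO of partner A to the LUMO of partner B at B3LYP-D3(BJ)/ma-def2-SVP (with p functions on hydrogen), 6.3 eV.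

What does it cost to bend each partner into shape? The electronic distortion energy of partner A at B3LYP-D3(BJ)/ma-def2-SVP (with p functions on hydrogen) in a conductor-like polarizable continuum model of tetrahydrofuran, 0.1 kcal/mol, is smaller than that of partner B, 5.9 kcal/mol. Set beside those two costs, there is an electronic interaction energy of -5.5 kcal/mol between the two distorted partners at the transition state at B3LYP-D3(BJ)/ma-def2-SVP (with p functions on hydrogen) in a conductor-like polarizable continuum model of tetrahydrofuran.

One question remains for you: how far has the step come at its top? Two terms have to be fixed for that. By bond order is meant the Wiberg bond order in the IAO basis, by charge the IAO charge, at B3LYP-D3(BJ)/ma-def2-SVP (with p functions on hydrogen). The calculation has an N2-C6 bond order of 0.22 at the transition state, beside a C6-O5 bond order of 1.86. N2-C6 stands at 27% of its change in bond order. And the electrons? Partner A has given up 0.18 e of charge at the transition state, and partner B has taken up 0.18 e of charge at the transition state. The blind forecast that the transition state would be late does not hold: this is an early transition state.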